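`C[Si](C)(C)[c:9]1[cH:4][cH:7]c(=O)o[cH:3]1.[CH:1]#[CH:2]>>C[Si](C)(C)[C:9]1=[CH:4][C@@H:7]2C(=O)O[C@H:3]1[CH:2]=[CH:1]2`

`O=c1o[cH:3][c:9](-c2ccccc2)[cH:4][cH:7]1.[CH:1]#[CH:2]>>O=C1O[C@H:3]2[C:9](c3ccccc3)=[CH:4][C@@H:7]1[CH:1]=[CH:2]2`

The two reactions shown share their class: either one, taken from left to right as drawn, is a Diels-Alder reaction of a 2-pyrone with an alkyne.

A single group separates the two reactions: C9 bears a trimethylsilyl group in the trimethylsilyl member and a phenyl group in the phenyl member. The left-hand side of each reaction holds two molecules: the substituted pyrone, a six-membered ring that contains the ring oxygen and the carbonyl carbon, and ethyne, whose carbons are labelled C1 and C2. The right-hand side of each holds one bicyclic molecule. Its bridgeheads, C3 and C7, are joined by three bridges of two atoms each: C9 and C4, C2 and C1, and the ring oxygen and the carbonyl carbon. Two bonds form, the same in both members: C7-C1 and C3-C2. No bond breaks as drawn. C7-C4 and C9-C3 each drop to a single bond, C4-C9 rises to a double bond, and C1-C2, a triple bond on the left-hand side, is a double bond on the right-hand side. The changed group stands on C9 on both sides, so it sits on an atom whose bonds to C3 and C4 change order. C9 itself takes no new bond. It is next to C3, which takes one of the new bonds, and two bonds away from C7, which takes the other.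

Only the level changes; the reaction energies stay electronic and in the gas phase; for both members the reaction energy is taken between the separate, relaxed molecules of the two sides, right-hand side less left-hand side; the four numbers rest on the structures optimised at B3LYP-D3(BJ)/def2-SVP; a difference of 1.0 kcal/mol or less is too close to call; above that, the lower reaction energy is the more negative or less positive one.

At M06-2X/def2-TZVP the trimethylsilyl member shows a reaction energy of -36.6 kcal/mol, the phenyl member one of -37.7 kcal/mol: the phenyl member is lower in reaction energy by 1.1 kcal/mol.

For the reaction energy at ωB97M-V/def2-TZVP the calculation returns -40.7 kcal/mol for the trimethylsilyl member and -41.7 kcal/mol for the phenyl member, 1.0 kcal/mol from each other: no lower member is named.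

Subtracting the trimethylsilyl member's reaction energy from the phenyl member's gives the energy of a formal exchange: the phenyl member's reaction forwards, the trimethylsilyl member's backwards.

The step from M06-2X/def2-TZVP to ωB97M-V/def2-TZVP changes the reaction energy of the trimethylsilyl member by -4.1 kcal/mol and that of the phenyl member by -4.0 kcal/mol; the difference reads -1.1 kcal/mol at M06-2X/def2-TZVP and -1.0 kcal/mol at ωB97M-V/def2-TZVP and so changes by 0.1 kcal/mol.

For 550 counted pairs from 320 reactions of the class, by size, reaction energies shift by 4.8 kcal/mol in the median and differences change by 0.5 kcal/mol; eight in ten differences change by no more than 0.8 kcal/mol; a lower member can be named at M06-2X/def2-TZVP in 435 pairs: at ωB97M-V/def2-TZVP the same member is lower in 402, the other in none, and the call is too close in 33; the pairs counted for the class include this pair.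

If a further pair from the class is to be judged, the difference at M06-2X/def2-TZVP serves as the estimate at ωB97M-V/def2-TZVP, to within 0.8 kcal/mol eight times out of ten; of the 435 ranked pairs the ranking survives in 402; for a single reaction energy the median shift is 4.8 kcal/mol: at least twice a difference's 0.5 kcal/mol; what is measured is the change of level, not the error of either level.

Carried over unchanged, this pair's difference would be off by 0.1 kcal/mol, within the 0.8 kcal/mol allowed; at M06-2X/def2-TZVP the lower reaction energy belongs to the phenyl member; at ωB97M-V/def2-TZVP the call is too close.

How often such an estimate holds was counted on some computed cases of the class; for further cases it may hold less often.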